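In the drawn reaction, `c1coc(-c2cc[n:4][c:3]([N:9]=[N+:6]=[N-:1])c2)n1>>c1coc(-c2cc[n:4]3[n:1][n:6][n:9][c:3]3c2)n1`, C3 of the pyridine ring carries the azide group through N9, and the ring nitrogen N4 is bonded directly to C3. The step drawn here, read from left to right, is an azide-tetrazole ring closure. The reactant `[N-:1]=[N+:6]=[N:9][c:3]1cc(-c2ncco2)cc[n:4]1` bears a second substituent, an oxazole ring, on the pyridine carbon opposite N4; the oxazole is attached through its carbon between oxygen and nitrogen. Along the azide chain, N9 is bonded to C3, N6 is the central nitrogen with a formal positive charge, and N1 is the terminal nitrogen with a formal negative charge. The new bond N4-N1 forms between the ring nitrogen and the end of this chain. In the product `c1coc(-c2cc[n:4]3[n:1][n:6][n:9][c:3]3c2)n1`, a five-membered ring of N4, N1, N6, N9 and C3 holds four nitrogens and one carbon, and it shares N4 and C3 with the six-membered ring. C3-N9, drawn as a single bond in the azide, gains double-bond character. The product as drawn carries no formal charges. Nothing was optimised in a solvent model: the gas-phase geometries are kept, and the energy in such a model is computed on them as they are; a barrier is counted from the reactant at its lowest located minimum; all barriers rest on electronic energies from B3LYP-D3(BJ)/def2-SVP. In the gas phase this step's barrier is 20.5 kcal/mol; in a conductor-like polarizable continuum model of acetonitrile it is 19.4 kcal/mol; the shift with the change of medium is -1.1 kcal/mol. In the class as counted, 414 steps, a median shift of -1.2 kcal/mol is found, and a span of -1.8 kcal/mol to -0.5 kcal/mol for eight of ten; this step belongs to those counted and lies within that span. If a further step of this class is in question, the estimate of the barrier in the conductor-like model of acetonitrile is the value in the gas phase less 1.2 kcal/mol, in most cases within 0.7 kcal/mol, the span's greatest distance from the median; the margin tells how well the one medium's barrier can stand in for the other's, nothing on the continuum model's accuracy; at 0.7 kcal/mol the margin is over half of the median's 1.2 kcal/mol: the rule says which way the barrier shifts rather than how far. Worked through for this step, 20.5 kcal/mol less 1.2 kcal/mol equals 19.3 kcal/mol; in the conductor-like model of acetonitrile the calculation finds 19.4 kcal/mol, a distance of 0.1 kcal/mol, inside the margin; with nothing taken off the gap would be 1.1 kcal/mol.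

How often such an estimate holds was counted on some computed cases of the class; for further cases it may hold less often.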